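Which bonds have to be made and which broken in `C[C:4](/[CH:3]=[N:7]/c1ccc(-c2ccccn2)cc1)=[N+:9]=[N-:5]>>C[c:4]1[cH:3][n:7](-c2ccc(-c3ccccn3)cc2)[n:5][n:9]1`? One bond is made, N7-N5, and the drawing shows none that breaks outright. The other changes are changes of order: C3-C4 gains double-bond character, N7-C3 and C4-N9, double bonds in the reactant, become ring bonds, and N9-N5 changes its order as the diazo group enters the ring.

What stands at the two ends of the new bond? N5 is the terminal nitrogen of the diazo group and bears the formal negative charge. N9, its neighbour, bears the formal positive charge and is doubly bonded to C4, which also carries the methyl group. N7 is the imine nitrogen, doubly bonded to C3, the carbon with one hydrogen. The remaining bond of N7 goes to a phenyl ring, and that ring carries, para to N7, a pyridine ring joined through the carbon next to the pyridine nitrogen.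

What does the new bond build? The atoms N5, N9, C4, C3 and N7 form an open chain in the reactant, and the new bond joins its two ends, so a ring of five atoms appears in the product: a triazole. C4 keeps the methyl group, C3 keeps its hydrogen, and N7 keeps the phenyl ring. N5 and N9 stand in the ring between N7 and C4 and carry no substituent. The product as drawn bears no formal charges, and it is an isomer of the reactant: no atom enters or leaves.

How high is the barrier to closing N7-N5 in this one step?

Each number in a solvent rests on single points at the gas-phase geometries, in electronic energy at B3LYP-D3(BJ)/def2-SVP, and is set against the gas phase; the barrier is counted from the minimum at the reactant end of the path; up to 0.5 kcal/mol counts as about the same. The calculation finds a barrier of 6.6 kcal/mol in the gas phase for this ring closure.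

Acetonitrile raises the barrier by 0.8 kcal/mol in the conductor-like model and raises it by 0.2 kcal/mol in SMD: the second counts as about the same as in the gas phase.

Toluene raises the barrier by 0.4 kcal/mol in the conductor-like model and lowers it by 0.2 kcal/mol in SMD: both count as about the same as in the gas phase.

Between the two solvents in the conductor-like model the barrier differs by 0.4 kcal/mol, which counts as about the same.

The last question concerns the atoms that carry the ring closure.

The charges are IAO charges. The labelled atoms are C3 and C4, the two carbons of the chain, N7 of the imine, and N9 and N5 of the diazo group, and at them N7-N5 forms, C3-C4 gains double-bond character, N7-C3 and C4-N9 become ring bonds and N9-N5 changes its order. Signs aside, the labelled atoms bear 0.24 e less charge at the transition state than at the reactant end of the path. In every 100 steps computed alike whose labelled atoms bear over 0.10 e less charge, signs aside, at the transition state, acetonitrile in the conductor-like model lowers the barrier in 31, raises it in 33 and leaves it about the same in 36: this step belongs to the 33 with the higher barrier; in SMD acetonitrile leaves this step's barrier about the same.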